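How high is the barrier for turning these two rings past each other? Good question; start with the drawing. `C(F)(c1cccc(c1)C(c1[c:9]([OH:10])[c:7]([c:3]([O:8]C)cc1OC)-[c:4]1[n:1]([CH3:6])nc[cH:5]1)=O)(F)F` The moving part is C7-C4, the bond that joins the benzene ring to the five-membered ring. The motion is a biaryl-type turn through the plane. Next to the axis, C3 bears a methoxy group, C9 bears a hydroxy group, N1 bears a methyl group and C5 bears a hydrogen. A ketone sits on the ring carbon beside C9, and that detail returns in the forecast below. In the flat form C3 lines up with C5, and C9 with N1. The source of the energies and coordinates is OrbMol v2, which is a neural network potential.

A forecaster saw only this drawing and the motion, and took the methyl on N1 as the main obstacle. That methyl had to pass the hydroxyl oxygen on C9 while H5 passed the methoxy oxygen on C3, and the forecaster judged this the easier of the two routes through the plane, as hydroxyl is smaller than methoxy. The hydroxyl hydrogen was thought to stay locked to the neighbouring ketone oxygen, pointing away from the five-membered ring, and that lock, with the ketone buttressing it, would keep the hydroxyl from leaning aside. The methoxy methyl was pictured pointing away from the axis, towards the ring hydrogen on its other side. The forecaster reasoned that the outward splay of substituents on a five-membered ring would ease the crowding, and that wider angles and out-of-line bending at C7 and C4 would give further relief at the saddle point. A moderate barrier seemed likely, below that of a comparable biphenyl. At the start, weak conjugation was judged to lose against the crowding, leaving the rings nearly perpendicular.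

Numbers mean gas-phase electronic energy, measured from the starting minimum. The computation yields a barrier of 14.9 kcal/mol. The path was followed from a single initial conformer. Now set this beside the forecast. The guess of 15.0 kcal/mol for the barrier came out 0.1 kcal/mol too high. The two ends of the path come next. The end lies at 0.2 kcal/mol against the start, which counts as level. Now take the shape of the turn. At the transition state the twist about C7-C4 comes to 1°; it is about 60° at the start and about 65° at the end. On the twist at the start the forecaster offered 75°, which is about 15° too wide. The dihedral angle C3-C7-C4-N1 measures 179° at the saddle. Next, compare the atoms on each edge of the moving bond. Where C3 passes C5, the nearest approach is O8···H5 at 2.04 Å. At the saddle point, where C9 meets N1, O10···H6 is down to 2.32 Å. Read the angle at C4 and the bond itself along the path as well. At the start the angle C7-C4-N1 is 123°, at the saddle point 131°, at the end 123°. C7-C4 is 1.47 Å at the start, 1.50 Å at the transition state and 1.47 Å at the end. Keep in mind where these figures come from. The potential stands in for ωB97M-V with def2-TZVPD. One caution belongs at the end. The passage with C3 facing N1 was not computed.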